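`C[C:8]1(C)[C:6](=O)[O:3][C@@H:1]1c1ccncc1>>C[C:8](C)=[CH:1]c1ccncc1.O=[C:6]=[O:3]`

`C[C:8]1(C)[C:6](=O)[O:3][C@H:1]1C1CCC1>>C[C:8](C)=[CH:1]C1CCC1.O=[C:6]=[O:3]`

The two reactions drawn here belong to one class: read from left to right, each is a loss of carbon dioxide from a beta-lactone ([2+2] cycloreversion to an alkene).

The ring stays the same in the 4-pyridyl member and the cyclobutyl member: a four-membered lactone made of C1, O3, C6 and C8. C6 carries the carbonyl oxygen, C8 carries two methyl groups, and C1 carries one hydrogen and the group that varies. The bond changes are shared as well: C8-C6 breaks and C1-O3 breaks, with no new bond drawn between atoms that were apart. C8-C1, a single bond in the ring, rises to a double bond, and O3-C6 rises to a double bond. The ring opens into two molecules.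

The one change is the group on C1. In the 4-pyridyl member it is a pyridine ring, joined to C1 through the carbon opposite the ring nitrogen. In the cyclobutyl member it is a four-membered ring of carbons, joined to C1 through one of them. Either group stands directly on a reacting atom: C1 gives up its bond to O3 and keeps its bond to C8. C6 and O3 depart with the carbonyl oxygen as carbon dioxide. The other product is an alkene, with the two methyl groups at the C8 end and the hydrogen and the varied group at the C1 end.

For either member a barrier is the height above the reactant at its lowest located minimum; no structure is optimised anew in the solvent model: the geometries are the gas-phase ones; a gap is called only where it is larger than 1.0 kcal/mol; all barriers here are electronic energies from one level, B3LYP-D3(BJ)/def2-SVP.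

For the 4-pyridyl member the barrier in the gas phase is 39.3 kcal/mol, for the cyclobutyl member it is 35.5 kcal/mol; the gap is 3.8 kcal/mol, and the lower barrier is the cyclobutyl member's.

The 4-pyridyl member's barrier stands at 37.8 kcal/mol and the cyclobutyl member's at 33.8 kcal/mol in a conductor-like polarizable continuum model of toluene: the two lie 4.0 kcal/mol apart, and the cyclobutyl member has the lower barrier.

From the gas phase to the conductor-like model of toluene the 4-pyridyl member's barrier moves by -1.5 kcal/mol and the cyclobutyl member's by -1.7 kcal/mol; with its sign, as the cyclobutyl member's barrier less the 4-pyridyl member's, the gap reads -3.8 kcal/mol and then -4.0 kcal/mol: a move of 0.2 kcal/mol.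

Over 196 counted pairs, made of 106 reactions of this class, 2.2 kcal/mol is the median size of a barrier's move and 0.8 kcal/mol that of a gap's; eight of ten gaps move by 1.6 kcal/mol or less; of the 151 pairs whose gap is called in the gas phase, the order in the conductor-like model of toluene is the same in 145, the reverse in none and too close to call in 6; the count takes in this pair too.

As for a further pair of this class, carry the gap over from the gas phase to the conductor-like model of toluene unchanged and allow 1.6 kcal/mol, which covers eight cases of ten; a single barrier is another matter: its median move, 2.2 kcal/mol, is at least twice the gap's, 0.8 kcal/mol; none of these numbers says how accurate the continuum model is.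

This pair's own move of the gap, 0.2 kcal/mol, lies within the 1.6 kcal/mol that covers eight cases of ten; the cyclobutyl member has the lower barrier in the gas phase and in the conductor-like model of toluene alike: the order holds.

How often such an estimate holds was counted on some computed cases of the class; for further cases it may hold less often.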